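Reading across `C=C/[CH:5]=[N+:3](/C)[O-:8].CO[C:2](C)=[CH2:9]>>C=C[C@H:5]1[N:3](C)[O:8][C@@:2](C)(OC)[CH2:9]1`, the new bonds to make are C5-C9 and O8-C2. Nothing has to break outright as drawn, but C5-N3 drops to a single bond and C9-C2 drops to a single bond. As drawn, from left to right, this step is a 1,3-dipolar cycloaddition of a nitrone to an alkene.

Look at what each molecule brings. In the first, C5 carries the vinyl group and one hydrogen and is double-bonded to N3, which holds a methyl group and O8; N3 has a formal plus charge and O8 a formal minus. In the second, C2 carries a methyl group and a methoxy group, and C9 is the bare methylene end. Join C9 to C5 and O8 to C2, and a five-membered ring closes through C5, N3, O8, C2 and C9, with the vinyl group left hanging on C5.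

The saddle point and the minima on both sides were optimised at B3LYP-D3(BJ)/def2-SVP. At that saddle point the reacting atoms form a ring of five atoms, and the shape is endo, with methyl as the reference group. As someone planning to use this step, I have three questions. How high is the climb? How much energy comes out by the time the product is reached? And how much do those numbers depend on the level chosen?

Unless something else is named, an energy here is an electronic energy at B3LYP-D3(BJ)/def2-SVP in the gas phase and a barrier is counted from the separated molecules. For this step the calculation has a barrier that comes to 12.9 kcal/mol above the separated molecules, in electronic energy at B3LYP-D3(BJ)/def2-SVP in the gas phase. Across the whole step it arrives at a reaction energy that comes to -26.0 kcal/mol between the separate, relaxed molecules of the two sides, in electronic energy at B3LYP-D3(BJ)/def2-SVP in the gas phase.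

Now the other basis set, as a single point on the same structures. The climb there comes out as a barrier that comes to 18.7 kcal/mol above the separated molecules, in electronic energy at B3LYP-D3(BJ)/def2-TZVP//B3LYP-D3(BJ)/def2-SVP in the gas phase. For the whole step the same single points return a reaction energy that comes to -19.1 kcal/mol between the separate, relaxed molecules of the two sides, in electronic energy at B3LYP-D3(BJ)/def2-TZVP//B3LYP-D3(BJ)/def2-SVP in the gas phase. Set against the starting level, from B3LYP-D3(BJ)/def2-SVP to B3LYP-D3(BJ)/def2-TZVP//B3LYP-D3(BJ)/def2-SVP the barrier, counted from the separated molecules, rises by 5.8 kcal/mol; both barriers are in electronic energy in the gas phase.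

Next comes another functional, back on the original basis set, again on the same structures. Here the climb stands at a barrier that comes to 12.3 kcal/mol above the separated molecules, in electronic energy at PBE0-D3(BJ)/def2-SVP//B3LYP-D3(BJ)/def2-SVP in the gas phase. The whole step comes to a reaction energy that comes to -32.9 kcal/mol between the separate, relaxed molecules of the two sides, in electronic energy at PBE0-D3(BJ)/def2-SVP//B3LYP-D3(BJ)/def2-SVP in the gas phase. Set against the starting level once more, from B3LYP-D3(BJ)/def2-SVP to PBE0-D3(BJ)/def2-SVP//B3LYP-D3(BJ)/def2-SVP the barrier, counted from the separated molecules, moves by 0.6 kcal/mol: the two values count as about the same; both barriers are in electronic energy in the gas phase. Outside that comparison, ωB97M-V/def2-TZVP, which benchmarks usually find more accurate, gives this step a barrier of 17.4 kcal/mol and a reaction energy of -33.2 kcal/mol on the same geometries.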